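In `Cl[c:5]1o[cH:7][cH:2][cH:3]1` chlorine sits on C5, which is bonded to the ring oxygen and to C3, while C7, on the other side of that oxygen, carries hydrogen and is bonded to C2. In `C1COC([CH:9]=[O:6])O1` the aldehyde carbon C9 carries the carbonyl oxygen O6 and is joined directly to the acetal carbon of a five-membered ring with two oxygens. The step as drawn is `Cl[c:5]1o[cH:7][cH:2][cH:3]1.C1COC([CH:9]=[O:6])O1>>Cl[C@:5]12O[C@H:7]([CH:2]=[CH:3]1)[O:6][C@H:9]2C1OCCO1`. The step drawn here, read from left to right, is a hetero-Diels-Alder reaction of a diene with a heterodienophile. Two bonds form, C5-C9 and C7-O6. C3-C2 rises to a double bond, while C5-C3, C2-C7 and C9-O6 each drop to a single bond. The reacting atoms make up a ring of six atoms at the saddle point, on the exo path.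

From these structures one would expect two costs. The forecaster reasoned that the furan ring would surrender its aromatic stabilization as C5 and C7 became saturated. It judged that the chlorine on C5 would compensate for little of this. The forecaster argued that the carbonyl pi bond would be stronger than an alkene pi bond, and, mistakenly, that the new carbon-oxygen bond would give back less than a carbon-carbon bond, though such a carbon-oxygen bond is in fact about as strong or slightly stronger. It reasoned that the adjacent acetal should activate the aldehyde somewhat. The forecaster judged that the loss of ring stabilization would dominate. It concluded that the product would lie above the separated molecules.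

The setting, unless another is named: electronic energy, ωB97M-V/def2-TZVP//B3LYP-D3(BJ)/def2-SVP, the gas phase, with a barrier measured from the separated molecules. The step has a barrier of 21.1 kcal/mol above the separated molecules, in electronic energy at ωB97M-V/def2-TZVP//B3LYP-D3(BJ)/def2-SVP in the gas phase. The blind forecast of 30.0 kcal/mol for the barrier in electronic energy above the separated molecules at ωB97M-V/def2-TZVP//B3LYP-D3(BJ)/def2-SVP in the gas phase came out 8.9 kcal/mol too high. A second starting point gives a barrier of 25.1 kcal/mol above the complex of the two partners, in electronic energy at ωB97M-V/def2-TZVP//B3LYP-D3(BJ)/def2-SVP in the gas phase. The same question can be put at the level of the geometry. There, counted from the complex of the two partners the barrier in electronic energy at B3LYP-D3(BJ)/def2-SVP in the gas phase is 6.2 kcal/mol higher than counted from the separated molecules. One caution: in a basis of this size each partner borrows the other's basis functions once the two are close, which lowers the complex and the transition state by a few kcal/mol against the separated molecules (basis-set superposition).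

Now the level of theory, with the geometries held fixed. The barrier in electronic energy above the separated molecules in the gas phase, always with the saddle point and the minima on both sides as optimised at B3LYP-D3(BJ)/def2-SVP, comes to 18.2 kcal/mol at B3LYP-D3(BJ)/def2-SVP, 23.1 kcal/mol at B3LYP-D3(BJ)/def2-TZVP, 14.8 kcal/mol at PBE0-D3(BJ)/def2-SVP and 21.1 kcal/mol at ωB97M-V/def2-TZVP. Two shifts can be read against the reference. With B3LYP-D3(BJ)/def2-SVP as the reference, B3LYP-D3(BJ)/def2-TZVP//B3LYP-D3(BJ)/def2-SVP gives a barrier, counted from the separated molecules, that is 4.9 kcal/mol higher, in electronic energy in the gas phase. Next, with B3LYP-D3(BJ)/def2-SVP as the reference, PBE0-D3(BJ)/def2-SVP//B3LYP-D3(BJ)/def2-SVP gives a barrier, counted from the separated molecules, that is 3.4 kcal/mol lower, in electronic energy in the gas phase.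

Four continuum treatments come last. At B3LYP-D3(BJ)/def2-SVP, in electronic energy, a conductor-like polarizable continuum model of acetonitrile in place of the gas phase moves the barrier, counted from the separated molecules, by 0.0 kcal/mol: the two values count as about the same. Then, at B3LYP-D3(BJ)/def2-SVP, in electronic energy, the SMD (solvation model based on density) continuum model of acetonitrile in place of the gas phase moves the barrier, counted from the separated molecules, by 0.0 kcal/mol: the two values count as about the same. Next, at B3LYP-D3(BJ)/def2-SVP, in electronic energy, a conductor-like polarizable continuum model of toluene in place of the gas phase moves the barrier, counted from the separated molecules, by 0.0 kcal/mol: the two values count as about the same. Finally, at B3LYP-D3(BJ)/def2-SVP, in electronic energy, the SMD (solvation model based on density) continuum model of toluene in place of the gas phase moves the barrier, counted from the separated molecules, by 0.4 kcal/mol: the two values count as about the same.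

There remains the place where the step leads. The blind forecast of 7.0 kcal/mol for the reaction energy in electronic energy between the separate, relaxed molecules of the two sides at ωB97M-V/def2-TZVP//B3LYP-D3(BJ)/def2-SVP in the gas phase came out 10.8 kcal/mol too high. The step has a -3.8 kcal/mol reaction energy between the separate, relaxed molecules of the two sides, in electronic energy at ωB97M-V/def2-TZVP//B3LYP-D3(BJ)/def2-SVP in the gas phase. The path shows a 0.2 kcal/mol reaction energy between the minima at the two ends of the path, in electronic energy at ωB97M-V/def2-TZVP//B3LYP-D3(BJ)/def2-SVP in the gas phase. The path also shows a 6.0 kcal/mol reaction energy between the minima at the two ends of the path, in electronic energy at B3LYP-D3(BJ)/def2-SVP in the gas phase.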